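`CC(=O)O/[CH:6]=[CH:1]/[CH:7]=[CH2:4].c1ccc([CH:8]=[S:9])cc1`

Notes to self, one pair, one change.

Both members share the diene `CC(=O)O/[CH:6]=[CH:1]/[CH:7]=[CH2:4]`: an acetoxy group sits on C6, one terminus, and C4, the other terminus, is a bare methylene end. The partner has a carbon-sulfur double bond, C8-S9, and the two partners differ only in the group on C8: phenyl in `c1ccc([CH:8]=[S:9])cc1`, cyclopropyl in `C1CC1[CH:8]=[S:9]`. For the phenyl member the whole reaction is drawn as `CC(=O)O/[CH:6]=[CH:1]/[CH:7]=[CH2:4].c1ccc([CH:8]=[S:9])cc1>>CC(=O)O[C@H:6]1[CH:1]=[CH:7][CH2:4][S:9][C@H:8]1c1ccccc1`. The cyclopropyl member is the same drawing with that one group swapped. C6-C8 and C4-S9 form, a ring of six atoms closes, C1-C7 rises to a double bond, and C6-C1, C7-C4 and C8-S9 each drop to a single bond. The varied group sits right on an atom that gains a bond, C8, and the acetoxy group sits on the carbon at the other end of that new bond. S9, the other atom of the partner, is next door to the group and takes the other new bond, C4-S9.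

What does swapping cyclopropyl for phenyl do to the barrier? What happens at C6-C8, the bond on the carbon that carries the group? And at C4-S9, one atom further off?

Unless something else is named, barriers are counted from the separated molecules and given in electronic energy, in the gas phase, at ωB97M-V/def2-TZVP//B3LYP-D3(BJ)/def2-SVP. In the calculation, going from the cyclopropyl member to the phenyl member lowers the barrier in electronic energy above the separated molecules at ωB97M-V/def2-TZVP//B3LYP-D3(BJ)/def2-SVP in the gas phase by 4.0 kcal/mol, from 10.6 kcal/mol to 6.6 kcal/mol.

Now each transition state, one bond at a time. The group stands on C8. The bond to look at now is C6-C8. In the optimised structures, C6-C8 at the transition state of the phenyl member, 2.48 Å, is longer than that bond at the transition state of the cyclopropyl member, 2.25 Å. By bond order is meant the Wiberg bond order in the IAO basis, at B3LYP-D3(BJ)/def2-SVP. How far has C6-C8 come in each member? The calculation finds that the share of its change in bond order that C6-C8 has made at the transition state of the cyclopropyl member, 35%, is larger than that at the transition state of the phenyl member, 24%.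

Next comes C4-S9, the bond at the methylene end of the diene and at the sulfur. How long is it? Here C4-S9 at the transition state of the phenyl member, 2.27 Å, is shorter than that bond at the transition state of the cyclopropyl member, 2.47 Å. And its progress? On the same measure, the share of its change in bond order that C4-S9 has made at the transition state of the phenyl member, 48%, is larger than that at the transition state of the cyclopropyl member, 36%.

Within each member, which of the two new bonds has come further? At the transition state of the phenyl member, C6-C8 is less advanced than C4-S9, while at the transition state of the cyclopropyl member, C4-S9 and C6-C8 are about equally far along. Where on the path do these saddle points stand? The transition state is early in both members.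

And where does the step end? As computed, the reaction energy in electronic energy between the separate, relaxed molecules of the two sides at ωB97M-V/def2-TZVP//B3LYP-D3(BJ)/def2-SVP in the gas phase for the cyclopropyl member, -41.2 kcal/mol, is lower than that for the phenyl member, -39.7 kcal/mol.

Does the C6-C8 distance at the transition state go along with the barrier here?

In this pair the lower barrier in electronic energy above the separated molecules at ωB97M-V/def2-TZVP//B3LYP-D3(BJ)/def2-SVP in the gas phase goes with the longer C6-C8 distance at the transition state.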